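`N#CC[C:3]#[N+:5][S-:1].C[C:9](C)=[CH:7]C=O>>C[C:9]1(C)[C:3](CC#N)=[N:5][S:1][C@H:7]1C=O`

`C[C:3]#[N+:5][S-:1].C[C:9](C)=[CH:7]C=O>>C[C:3]1=[N:5][S:1][C@H:7](C=O)[C:9]1(C)C`

One class holds both reactions shown: taken from left to right as drawn, either one is a 1,3-dipolar cycloaddition of a nitrile sulfide to an alkene.

One change separates the two structures: the group on C3 is cyanomethyl in the cyanomethyl member and methyl in the methyl member. Left-hand side of each: two molecules. One is the nitrile sulfide carrying that group on C3, with the chain running C3, N5, S1, a triple bond C3-N5, a plus charge on N5 and a minus charge on S1. The other is the alkene, the same in both members: C9 carries two methyl groups, C7 carries a hydrogen and the aldehyde group, and C9-C7 is the double bond. Right-hand side of each: one neutral molecule with a five-membered ring. Its ring runs C3, N5, S1, C7, C9 and back to C3. New on the right: C3-C9 forms and S1-C7 forms. Gone: the triple bond C3-N5, now a double bond; the double bond C9-C7, which drops to a single bond; and the formal charges on N5 and S1. Note for later: on both sides the changed group sits directly on C3, an atom whose bonds change. In the cyanomethyl member its methylene carbon is bonded to C3 and the cyano group hangs off that carbon, one atom away from C3. In the methyl member the methyl carbon is bonded to C3.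

Right-hand side less left-hand side, taken between the separate, relaxed molecules of the two sides: that is either member's reaction energy; reaction energies are ranked with their signs, the more negative being the lower, and not ranked at 1.0 kcal/mol or less apart; the four reaction energies are electronic energies, computed at B3LYP-D3(BJ)/def2-SVP; the structures of reactants and products were optimised once, in the gas phase, and both media use them.

The cyanomethyl member's reaction energy in the gas phase amounts to -44.2 kcal/mol, the methyl member's to -36.3 kcal/mol: a difference of 7.9 kcal/mol, and the cyanomethyl member lies lower.

In a conductor-like polarizable continuum model of toluene, -42.1 kcal/mol is computed as the reaction energy of the cyanomethyl member, -34.5 kcal/mol as that of the methyl member; the cyanomethyl member's reaction energy is the lower of the two, by 7.6 kcal/mol.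

On paper, the methyl member's reaction forwards and the cyanomethyl member's backwards add up to an exchange, whose energy is the methyl member's reaction energy less the cyanomethyl member's.

As the medium changes, the cyanomethyl member's reaction energy shifts by +2.1 kcal/mol, the methyl member's by +1.8 kcal/mol; the difference was +7.9 kcal/mol and becomes +7.6 kcal/mol: a change of 0.3 kcal/mol.

For 1,131 pairs from 621 reactions of the class, a pair's difference changes by a median of 0.4 kcal/mol, against 1.4 kcal/mol for a reaction energy alone, both as sizes; in eight pairs out of ten the change is 0.8 kcal/mol or less; for the 879 pairs that can be ranked in the gas phase, the ranking in the conductor-like model of toluene is the same in 854, reversed in 1 and too close to call in 24; this pair was itself counted.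

Given a further pair from this class, the difference in the conductor-like model of toluene can be put equal to the one in the gas phase, a rule that is off by 0.8 kcal/mol or less eight times out of ten; of the 879 ranked pairs the ranking survives in 854; one reaction energy alone shifts by 1.4 kcal/mol in the median, at least double the 0.4 kcal/mol of a difference; agreement between the two settings is counted; the accuracy of the continuum model is a separate matter.

This pair: a change of 0.3 kcal/mol in the difference, within the 0.8 kcal/mol that covers eight pairs in ten; the cyanomethyl member stays the lower member, in the gas phase and in the conductor-like model of toluene.

How often such an estimate holds was counted on some computed cases of the class; for further cases it may hold less often.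

B3LYP-D3(BJ)/def2-SVP puts the gas-phase reaction energies too high: on the same geometries ωB97M-V/def2-TZVP gives -54.2 kcal/mol for the cyanomethyl member and -46.4 kcal/mol for the methyl member.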